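`O[C:7](O)=[O:9].C[CH:6](N)N`

Question: when carbonic acid meets ethane-1,1-diamine, which bonds change between which atoms, and what does the calculation say of the barrier of this step? In the drawing, C6 of the diamine bears two amino groups, a methyl group and the hydrogen H6, while C7 of carbonic acid bears two hydroxyl groups and the doubly bonded oxygen O9. The reaction as drawn is `O[C:7](O)=[O:9].C[CH:6](N)N>>C[C:6](N)(N)[C:7](O)(O)[OH:9]`. What changes in this step is this: a carbon-carbon bond forms, a hydrogen-oxygen bond forms, a carbon-hydrogen bond breaks and a carbon-oxygen double bond becomes a single bond; the class of this step holds steps that start from two molecules, taken from a public data set and computed anew, that share one pattern of such changes with it. In the steps of one class the same bonds change and the same ones share an atom; the members have at most 10 non-hydrogen atoms. H6 is the sole hydrogen on C6, and the nitrogens beside that carbon each carry two hydrogens. C7 carries no hydrogen, and O9 is the one oxygen on C7 that carries none. The C6-H6 bond breaks and the H6-O9 bond forms, and H6 changes partner from C6 to O9. The C6-C7 bond forms at the carbon that gave up H6, and C7-O9 drops to a single bond. At the saddle point, C6, C7, O9 and H6 form a ring of four atoms. In the product, `C[C:6](N)(N)[C:7](O)(O)[OH:9]`, the new link joins C6 and C7: C6 now bears the two amino groups, the methyl group and C7, and C7 bears three hydroxyl groups, O9 among them. In this class two molecules meet at the saddle point; its barriers here are measured from the separated molecules, at B3LYP-D3(BJ)/def2-SVP, on that level's own geometries and harmonic frequencies, each gas ideal at 1 atm, 298.15 K. To the electronic barrier are added the changes in zero-point energy and thermal enthalpy and the entropy term, which is minus the temperature times the change in entropy. This step's barrier: 76.4 kcal/mol in electronic energy, 85.0 kcal/mol in free energy; the correction is +8.6 kcal/mol. Two molecules become one unit at the saddle point, so free motion turns into vibration: the entropy term alone comes to +11.9 kcal/mol. In the 86 steps counted for this class the median correction is +9.3 kcal/mol, four in five from +7.4 kcal/mol to +10.7 kcal/mol; this step's correction lies inside that range. With only the electronic barrier of a further step in hand: add 9.3 kcal/mol, keep 1.9 kcal/mol as margin; at least four of five counted steps lay inside. Tried on this step: 76.4 kcal/mol and 9.3 kcal/mol add up to 85.7 kcal/mol; the calculation gives 85.0 kcal/mol: 0.7 kcal/mol off, inside the margin.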